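Look at the reaction as drawn, `[H]/N=[CH:6]/[O:9][C:7](C)=O>>C[CH:7]=O.N=[C:6]=[O:9]`, and start with the groups around the reacting atoms. What sits on C6? A hydrogen, H6, and a nitrogen joined by a double bond, with that nitrogen carrying a hydrogen of its own. And what stands next to C6? O9, the single link across to C7, and C7 is the carbonyl carbon of an acetyl group, bearing a methyl group and a doubly bonded oxygen. A carbon-hydrogen bond forms, a carbon-hydrogen bond breaks, a carbon-oxygen bond breaks and a carbon-oxygen single bond becomes a double bond: this pattern the step shares with the other members of its class, steps that start from one molecule, all from two public data sets, all recomputed at one level. Membership goes by the changing bonds and by which of them share an atom, not by what else the molecule bears; the largest member has 9 non-hydrogen atoms. Now put labels on those changes. You have one molecule on the left, and two on the right. The C6-H6 bond breaks and the C7-H6 bond forms. The C7-O9 bond breaks, and this is the bond that parts the two fragments. O9-C6 rises to a double bond. What do you have on the right, then? C7 now bears the former H6 in place of O9: that is acetaldehyde. C6 now bears its nitrogen and O9, each by a double bond: that is isocyanic acid. And at the saddle point? There the reacting atoms H6, C6, O9 and C7 form a ring of four atoms. The two barriers told here count from the minimum at the reactant end of the path; in this class one molecule passes through the saddle point; all at B3LYP-D3(BJ)/def2-SVP in the gas phase, the geometries and harmonic frequencies too. Zero-point energy is what a molecule's vibrations keep at absolute zero; a barrier takes in its change from starting point to saddle point. This step's barrier goes from 60.7 kcal/mol in electronic energy to 56.8 kcal/mol with zero-point energy: by -3.9 kcal/mol. In the 63 steps counted for this class the median correction is -4.3 kcal/mol, four in five from -5.5 kcal/mol to -3.4 kcal/mol; this step's correction lies inside that range. An estimate for a further step of the class: its electronic barrier with 4.3 kcal/mol taken off, give or take 1.2 kcal/mol; at least four counted steps in five bear that out. On this step the rule predicts 56.4 kcal/mol, the calculation finds 56.8 kcal/mol, 0.4 kcal/mol away, inside the margin.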